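Take nothing on trust: which groups sit on the reacting atoms? The drawing has to answer that: `FC(F)(F)/[C:7](=[CH:2]/[C:3](c1ccccn1)=[O:4])[O:5][SiH3:6]>>FC(F)(F)[C:7](/[CH:2]=[C:3](/c1ccccn1)[O:4][SiH3:6])=[O:5]`. On the left, C7 carries the trifluoromethyl group and O5, and O5 carries the silyl group with Si6. C3 carries the pyridine ring and the carbonyl oxygen O4. C2 stands between C7 and C3, with one hydrogen. On the right, the silyl group sits on O4, and O5 is the carbonyl oxygen on C7. As drawn, from left to right, this step is a 1,5-shift of a silyl group between the two oxygens of a silyl enol ether of a 1,3-dicarbonyl compound. O4-Si6 forms and O5-Si6 breaks. Along the chain, C3-C2 rises to a double bond, C2-C7 drops to a single bond, C7-O5 rises to a double bond and O4-C3 drops to a single bond.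

What should such a chain do? From the structures one would expect the silyl group to swing across from O5 to O4 while the pi electrons shift along the chain. The forecaster reasoned that silicon would expand its coordination readily. A bridged arrangement with two partial bonds to oxygen should then cost relatively little. The forecaster expected O5-Si6 to break and O4-Si6 to form together, because one silicon would handle both oxygens at once. It expected a single passage through one transition state. The transition state should sit near the middle of the path, since the bond changes would be symmetric. The forecaster guessed a figure for the barrier of this parent silyl group from the same bridged arrangement.

Before any figure is believed, its terms must be fixed. Unless something else is named, an energy here is an electronic energy at B3LYP-D3(BJ)/def2-SVP in the gas phase, and a barrier is counted from the minimum at the reactant end of the path. Bond orders are Wiberg bond orders in the IAO basis and charges are IAO charges.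

Where does Si6 stand between O4 and O5? 50% into the stretch of the path in which the bonds change, the electronic energy at B3LYP-D3(BJ)/def2-SVP in the gas phase stands at 6.5 kcal/mol above the minimum at the reactant end of the path; O4-Si6 is 1.93 Å long (bond order 0.44), O5-Si6 is 1.89 Å long (0.49). Where, then, does the transition state lie? The transition state lies at 52% of the stretch of the path in which the bonds change. The blind forecast that the transition state would be central holds: judged by how far the bond changes have come at the transition state, 50% on average (under 40% early, over 60% late), the transition state is central; the per cent of the stretch says where it lies on the way, which is another measure.

How high is the transition state? The calculation gives a barrier of 7.2 kcal/mol in electronic energy above the minimum at the reactant end of the path at ωB97M-V/def2-TZVP//B3LYP-D3(BJ)/def2-SVP in the gas phase. Beside it stands a barrier of 6.6 kcal/mol in electronic energy above the minimum at the reactant end of the path at B3LYP-D3(BJ)/def2-SVP in the gas phase. The blind forecast of 18.0 kcal/mol for the barrier in electronic energy above the minimum at the reactant end of the path at B3LYP-D3(BJ)/def2-SVP in the gas phase was 11.4 kcal/mol too high.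

How many stages does Si6 pass through between O5 and O4? The blind forecast that the path would run in one stage holds: along the path the bonds change in one stage. What of the timing of O4-Si6 and O5-Si6? O4-Si6 reaches half of its change at 45% of the stretch of the path in which the bonds change, and O5-Si6 reaches half of its change at 59% of that stretch. On their sequence, the blind forecast that the two bonds would change together along the path is one that the numbers lean against: they put O4-Si6 ahead, though not by enough on every measure for a firm call.

What remains of O5-Si6 near the close of the stretch? 97% into the stretch of the path in which the bonds change, the electronic energy at B3LYP-D3(BJ)/def2-SVP in the gas phase stands at 1.4 kcal/mol above the minimum at the reactant end of the path; O4-Si6 is 1.74 Å long (bond order 0.67), O5-Si6 is 2.36 Å long (0.16). For the step as a whole, the calculation finds a reaction energy in electronic energy between the minima at the two ends of the path at B3LYP-D3(BJ)/def2-SVP in the gas phase that comes to 1.0 kcal/mol.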